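Student: Which bonds change when this nitrone meets this alkyne, and how high is the barrier on the way?

Tutor: Let us take it slowly. Start from the drawing, with labels on the reacting atoms: `C/[N+:8]([O-:2])=[CH:1]/c1cccc(C#N)c1.FC(F)(F)[C:9]#[CH:6]>>C[N:8]1[O:2][CH:6]=[C:9](C(F)(F)F)[C@@H:1]1c1cccc(C#N)c1`

Look at the nitrone. C1 is the carbon end of the double bond C1-N8, and it carries one hydrogen and a benzene ring with a cyano group in the meta position. N8, next to it, carries a methyl group and the formal positive charge, and O2 on N8 carries the formal negative charge. Now the alkyne. C9 carries the trifluoromethyl group, and C6, the other end of the triple bond C9-C6, carries one hydrogen.

Next compare the two sides. The product as drawn holds a five-membered ring. Its members, in turn, are N8, O2, C6, C9 and C1. Two new bonds form, C1-C9 and O2-C6. C1-N8 drops to a single bond. C9-C6, triple in the alkyne, is a double bond in the product. The trifluoromethyl group stays on C9, and the benzene ring stays on C1.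

As drawn, from left to right, this step is a 1,3-dipolar cycloaddition of a nitrone to an alkyne.

For the heights along the way we turn to the calculation. Unless something else is named, an energy here is an electronic energy at B3LYP-D3(BJ)/def2-SVP in the gas phase and a barrier is counted from the complex of the two partners. By bond order is meant the Wiberg bond order in the IAO basis, by charge the IAO charge.

Keep your eye on the atom pairs C1 and C9, and O2 and C6. 24% into the stretch of the path in which the bonds change, the electronic energy at B3LYP-D3(BJ)/def2-SVP in the gas phase stands at 12.0 kcal/mol above the complex of the two partners; C1-C9 is 2.48 Å long (bond order 0.13), O2-C6 is 2.19 Å long (0.19).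

Where does the transition state lie? 41% of the stretch of the path in which the bonds change lies before the transition state.

How high does it stand? The calculation gives a barrier of 14.6 kcal/mol in electronic energy above the complex of the two partners at B3LYP-D3(BJ)/def2-SVP in the gas phase. Beside it stands a barrier of 16.5 kcal/mol in electronic energy above the complex of the two partners at ωB97M-V/def2-TZVP//B3LYP-D3(BJ)/def2-SVP in the gas phase.

How far have the bond changes come there? Judged by how far the bond changes have come at the transition state, 31% on average (under 40% early, over 60% late), the transition state is early; the per cent of the stretch says where it lies on the way, which is another measure.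

As for the course of the changes, along the path the bonds change in one stage.

Now return to the same two pairs of atoms, C1 with C9 and O2 with C6, on the far side of the transition state. 97% into the stretch of the path in which the bonds change, the electronic energy at B3LYP-D3(BJ)/def2-SVP in the gas phase stands at 29.5 kcal/mol below the complex of the two partners; C1-C9 is 1.61 Å long (bond order 0.91), O2-C6 is 1.39 Å long (1.05).

The point at 97% of that stretch is not the path's end: its energy stands 13.8 kcal/mol above the minimum at the product end of the path. The step as a whole has a reaction energy of -43.3 kcal/mol in electronic energy between the minima at the two ends of the path at B3LYP-D3(BJ)/def2-SVP in the gas phase.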